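The first thought on seeing the structures goes to the allyl ether on the ring: `O=C(OC)c1c([cH:5][c:2]([O:8][CH2:9][CH:4]=[CH2:7])c(c(c1C(OC)=O)O)=O)CCl>>[O:8]=[C:2]1C(=O)C(O)=C(C(=C(CCl)[C@H:5]1[CH2:7][CH:4]=[CH2:9])C(=O)OC)C(=O)OC`. The change drawn is a Claisen rearrangement of an allyl aryl ether. The ring of the reactant has seven atoms and carries two ester groups, a chloromethyl group, a hydroxyl group and a ring carbonyl beside the ether carbon. In the reactant O8 joins the ring carbon C2 to the allyl chain C9, C4, C7, and the neighbouring ring carbon C5 carries a hydrogen. In the product C7-C5 is a new bond, C9-O8 is lost, C2 carries O8 as a carbonyl oxygen, C7-C4 and C2-C5 have become single bonds, and C4 and C9 are doubly bonded.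

The forecaster reasoned that this ring would give up less stabilisation than the ring of an allyl phenyl ether. That should lower the barrier relative to that case. The forecaster argued that adjacent carbonyl groups in the product and an interrupted conjugated ring would leave the step little driving force. The forecaster judged that the chloromethyl group beside C5 would have only a small effect. The forecaster expected a barrier close to that of the parent aliphatic rearrangement and somewhat below that of aryl ethers. The forecaster reasoned that the electron-poor ring with its two ester groups would make the ring oxygen a better leaving partner. That ring should favour cleavage running ahead of bonding. The forecaster expected a strongly stretched C9-O8 bond at the transition state. The forming C7-C5 bond should be long there as well.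

OrbMol v2 (a neural network potential) provided both geometries and energies. Numbers mean gas-phase electronic energy, measured from the path's first minimum, unless said otherwise. The reactant faces a barrier of 32.6 kcal/mol. The blind forecast of 30.0 kcal/mol for the barrier ended up 2.6 kcal/mol too low. The step comes with a -9.5 kcal/mol reaction energy, between the two end minima. At this level, that is further downhill than the forecast of little driving force suggested. One initial conformer underlies the barrier.

Bond orders are of Wiberg's kind, computed with GFN2-xTB. How far have the changing bonds come at the saddle point? For the bond that forms and the bond that breaks, the calculation finds a C7-C5 bond order of 0.31 in the transition state and a C9-O8 bond order of 0.42. Around C2 the same structure has a C2-C5 bond order of 1.35 and an O8-C2 bond order of 1.41. In the allyl chain it has a C4-C9 bond order of 1.38 and a C7-C4 bond order of 1.54.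

Now the distances. The reactant has a C9-O8 separation of 1.44 Å at the start of the path, and the optimised transition state has C9-O8 measuring 1.93 Å in the transition structure. The guess of 2.05 Å for C9-O8 ended up 0.12 Å too long. The product has C7-C5 of length 1.55 Å at the end of the path, and the saddle point has C7-C5 measuring 2.22 Å in the transition structure. The forecast of 2.35 Å for C7-C5 came out 0.13 Å too long. The potential aims to copy ωB97M-V with def2-TZVPD. A correction fitted to DFT on related steps lowered the energy of the saddle point by three tenths of a kcal/mol.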